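`COC[C:9](COC)=[C:6]=O.CO[C:8]#[CH:4]`

Notes on this step, reacting atoms first. C9 carries two methoxymethyl groups and a double bond to C6, and C6 carries the carbonyl oxygen. C8 carries a methoxy group and a triple bond to C4, and C4 carries one hydrogen. The whole step as drawn: `COC[C:9](COC)=[C:6]=O.CO[C:8]#[CH:4]>>COC[C:9]1(COC)[C:6](=O)[CH:4]=[C:8]1OC`. The step drawn here, read from left to right, is a [2+2] cycloaddition of a ketene with an alkyne to a cyclobutenone. Partner A is `COC[C:9](=[C:6]=O)COC`, which bears C6 and C9, and partner B is `[CH:4]#[C:8]OC`, which bears C4 and C8.

Bookkeeping from the drawing. Two bonds form: C9-C8 and C6-C4. C9-C6 drops to a single bond, and C4-C8 drops to a double bond. The product holds a four-membered ring. In it the methoxy-bearing C8 is joined to C9, the carbon with both methoxymethyl groups, and C4, with its hydrogen, is joined to the carbonyl carbon C6. Open questions for me: how long are the two new bonds at the saddle point? Does one run ahead of the other? Which partner hands electrons to which? What does each partner pay to get into shape? How high is the climb, and where does it end?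

Geometry comes up now. The saddle point has C9-C8 at 2.71 Å and C6-C4 at 1.65 Å at the transition state. For comparison, the finished ring has C9-C8 measuring 1.54 Å at the product end of the path and C6-C4 measuring 1.46 Å.

Before I count progress: charges are IAO charges and bond orders are Wiberg bond orders in the IAO basis, at B3LYP-D3(BJ)/def2-SVP. Which of the two new bonds has come further? The saddle point carries a C9-C8 bond order of 0.12 at the transition state and a C6-C4 bond order of 0.69. The two drawn multiple bonds show a C9-C6 bond order of 1.43 and a C4-C8 bond order of 2.06. In terms of progress, C9-C8 has made 12% of its change in bond order, and C6-C4 has made 62% of its change in bond order. At the transition state, C6-C4 is further along than C9-C8. Where on the path does that put the saddle point? The transition state is early, and on average the two forming bonds stand at 37% of their change in bond order at the transition state.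

Now the electrons. Which way do they move between the partners? The frontier orbitals come in here: the gap from the HOMO of partner B to the LUMO of partner A at B3LYP-D3(BJ)/def2-SVP, 5.5 eV, is smaller than the gap from the HOMO of partner A to the LUMO of partner B at B3LYP-D3(BJ)/def2-SVP, 7.8 eV. The charges give the direction: partner B has given up 0.38 e of charge at the transition state, and partner A has taken up 0.38 e of charge at the transition state.

Then the height of the climb. Unless something else is named, an energy here is a free energy (low modes after Grimme, 1 atm) at PBE0-D3(BJ)/def2-TZVP on geometries from B3LYP-D3(BJ)/def2-SVP in the gas phase and a barrier is counted from the complex of the two partners. The calculation gives an 18.8 kcal/mol barrier in free energy (low modes after Grimme, 1 atm) above the complex of the two partners at PBE0-D3(BJ)/def2-TZVP//B3LYP-D3(BJ)/def2-SVP in the gas phase.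

What does it cost, in electronic energy, to bend each partner into shape? The electronic distortion energy of partner A at B3LYP-D3(BJ)/def2-SVP in the gas phase, 34.4 kcal/mol, is larger than that of partner B, 9.3 kcal/mol. The full balance runs like this: the 34.4 kcal/mol of electronic energy to distort partner A, the 9.3 kcal/mol of electronic energy to distort partner B and the electronic interaction energy of -31.6 kcal/mol between them add up to the barrier of 12.1 kcal/mol in electronic energy above the separated molecules at B3LYP-D3(BJ)/def2-SVP in the gas phase.

Last, where does the step end? The path arrives at a reaction energy that comes to -49.4 kcal/mol in free energy (low modes after Grimme, 1 atm) between the minima at the two ends of the path at PBE0-D3(BJ)/def2-TZVP//B3LYP-D3(BJ)/def2-SVP in the gas phase.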